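What could the forecaster see, and what not? It saw the reactant `C=[C:8](/[C:2](C)=[N:5]/O)[CH2:9]C`, the product `C=[C:8]=[C:2](C)[N:5](O)[CH2:9]C`, the list of bonds that change, and the level and medium that were asked for. It saw no number of the calculation.

What do the drawn structures say by themselves? In the reactant the methylene carbon C9 of the ethyl group is bonded to C8, and N5 is doubly bonded to C2 and bears the hydroxyl group. In the product C9 sits on N5. So C9-N5 forms and C9-C8 breaks. C2-C8 rises to a double bond, and C2-N5 drops to a single bond. The reacting atoms C9, C8, C2 and N5 make a ring of four atoms at the saddle point.

How did the forecast get from there to its guesses? The forecaster reasoned that a saturated carbon shifting over a three-atom frame would be electronically unfavourable in its geometrically comfortable form. It pictured a weakly bound transition state, with the ethyl fragment expected to hover over an allyl-like fragment. The forecaster thought that the methyl and hydroxyl groups would give hardly any stabilisation to such an arrangement. A very high barrier was therefore expected. The forecaster judged that the product would lie above the reactant, so the transition state should be late. It expected C9-C8 to be long there, and C9-N5 was expected to be somewhat shorter than C9-C8.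

What has to be known to test this? The geometry comes before anything else. The calculation gives 2.16 Å for C9-N5 and 2.37 Å for C9-C8 at the transition state.

How far has each bond changed at that point? A definition is needed for that: by bond order is meant the Wiberg bond order in the IAO basis, by charge the IAO charge, at B3LYP-D3(BJ)/def2-SVP on the data set's geometries. The saddle point shows a bond order of 0.42 for C9-N5 at the transition state and a bond order of 0.38 for C9-C8. On the share of change of each: C9-N5 has made 42% of its change in bond order, and C9-C8 has made 63% of its change in bond order. On the two compared: at the transition state, C9-N5 is less advanced than C9-C8. On their mean: the two forming and breaking bonds have made 52% of their change in bond order on average at the transition state. The two bonds of the frame are the next to ask about, and the calculation gives a bond order of 1.45 for C2-C8 and a bond order of 1.40 for C2-N5.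

How high is the climb? A convention is needed for the energies: energies are given in electronic energy at B3LYP-D3/TZVP in the gas phase, unless something else is named, and a barrier is counted from the reactant as the data set optimised it on its own. The RGD1 data set gives the energies, at B3LYP-D3/TZVP; ours, on the set's geometries, are the bond orders and charges, at B3LYP-D3(BJ)/def2-SVP; the set assigned the saddle point to this reaction with a trained classifier, and it reports no path followed from it at a DFT level. The calculation gives a 94.9 kcal/mol barrier in electronic energy at B3LYP-D3/TZVP in the gas phase (above the reactant as the data set optimised it on its own). Between the two sides it gives a 30.7 kcal/mol reaction energy in electronic energy at B3LYP-D3/TZVP in the gas phase (between the molecules of the two sides, each as the data set optimised it on its own). For the way back it gives a reverse barrier in electronic energy at B3LYP-D3/TZVP in the gas phase (above the product as the data set optimised it on its own) that comes to 64.2 kcal/mol.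

What became of each item of the forecast? On the barrier: the blind forecast of 60.0 kcal/mol for the barrier in electronic energy at B3LYP-D3/TZVP in the gas phase (above the reactant as the data set optimised it on its own) lies 34.9 kcal/mol under the calculated value. On the position of the saddle point: the blind forecast that the transition state would be late does not hold: the transition state is central. On the forming bond: the blind forecast of 2.02 Å for C9-N5 at the transition state is 0.14 Å shorter than the calculated value and counts as a hit. On the breaking bond: the forecast of 2.20 Å for C9-C8 is 0.17 Å shorter than the calculated value.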